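The benzyl member is drawn as `O=[C:9]1[O:2][CH2:7][CH:4]=[CH:3][C@@H:1]1Cc1ccccc1>>O=[C:9]=[O:2].c1ccc(C/[CH:1]=[CH:3]/[CH:4]=[CH2:7])cc1` and the trifluoromethyl member as `O=[C:9]1[O:2][CH2:7][CH:4]=[CH:3][C@H:1]1C(F)(F)F>>O=[C:9]=[O:2].FC(F)(F)/[CH:1]=[CH:3]/[CH:4]=[CH2:7]`. The pair shown is made of two reactions of a single class: from left to right as drawn, a retro-hetero-Diels-Alder loss of carbon dioxide from a 3,6-dihydro-2-pyranone to a diene each time.

The single change between the two structures is the group on C1: a benzyl group in the benzyl member, a trifluoromethyl group in the trifluoromethyl member. Each left-hand side is one molecule with a six-membered ring of five carbon atoms and one oxygen atom. In that ring, C9 carries the carbonyl oxygen and is bonded to O2, O2 is bonded to the methylene carbon C7, and C7 is bonded to C4. C4 is joined to C3 by a double bond, and C1 is bonded to C3 and C9. Each right-hand side is two molecules: carbon dioxide, made up of C9, O2 and the carbonyl oxygen, and an open-chain diene with the carbon sequence C1, C3, C4, C7. In both reactions, C1-C9 and C7-O2 break. O2-C9, C1-C3 and C4-C7 are double bonds on the right-hand side, and C3-C4 drops to a single bond. On the left-hand side, the changed group sits directly on the ring atom C1, one of the atoms whose bonds change. On the right-hand side, it sits on C1 at one end of the diene, with the methylene carbon C7 at the other end.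

The four reaction energies are electronic energies, computed for the gas phase; reaction energies are ranked with their signs, the more negative being the lower, and not ranked at 1.0 kcal/mol or less apart; a reaction energy is, for both members, the difference between the separate, relaxed molecules of the two sides, left-hand side subtracted from right-hand side; structures are not part of the comparison: reactants and products are those optimised at B3LYP-D3(BJ)/def2-SVP for both levels. Taken at B3LYP-D3(BJ)/def2-SVP, the reaction energy is 0.2 kcal/mol in the benzyl member's case and -1.1 kcal/mol in the trifluoromethyl member's; the two differ by 1.3 kcal/mol, with the trifluoromethyl member the lower. At B3LYP-D3(BJ)/def2-TZVP the reaction energy of the benzyl member is -6.4 kcal/mol and that of the trifluoromethyl member -8.9 kcal/mol; the difference comes to 2.5 kcal/mol, and the lower value belongs to the trifluoromethyl member. Run the trifluoromethyl member's reaction forwards and the benzyl member's backwards, on paper: the energy of that exchange is the trifluoromethyl member's reaction energy less the benzyl member's. The shifts from B3LYP-D3(BJ)/def2-SVP to B3LYP-D3(BJ)/def2-TZVP are -6.6 kcal/mol (the benzyl member) and -7.8 kcal/mol (the trifluoromethyl member); the difference reads -1.3 kcal/mol at B3LYP-D3(BJ)/def2-SVP and -2.5 kcal/mol at B3LYP-D3(BJ)/def2-TZVP and so changes by 1.2 kcal/mol. For this class the count runs over 387 pairs, which draw on 306 reactions: by size, reaction energies shift by 6.6 kcal/mol in the median and differences change by 0.3 kcal/mol; eight in ten differences change by no more than 0.8 kcal/mol; a lower member is named at B3LYP-D3(BJ)/def2-SVP in 285 pairs; at B3LYP-D3(BJ)/def2-TZVP that member stays lower in 259, gives way in none, and the call is too close in 26; this pair is part of that count. For a pair of the class that was not counted, the difference at B3LYP-D3(BJ)/def2-TZVP can be put equal to the one at B3LYP-D3(BJ)/def2-SVP, a rule that is off by 0.8 kcal/mol or less eight times out of ten; the lower member stays the lower in 259 of 285 pairs that can be ranked; single reaction energies are shifted at least twice as much, 6.6 kcal/mol against 0.3 kcal/mol in the median; agreement between the two settings is counted; the accuracy of either level is a separate matter. For this pair the rule is off by 1.2 kcal/mol, a miss outside the 0.8 kcal/mol that covers eight pairs in ten; at B3LYP-D3(BJ)/def2-SVP as at B3LYP-D3(BJ)/def2-TZVP, the lower reaction energy belongs to the trifluoromethyl member.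

How often such an estimate holds was counted on some computed cases of the class; for further cases it may hold less often.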